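Reacting atoms first, in `COC(=O)[C:1]1=[CH:5]CCC1=O`: C1 carries the ester group and is bonded to the ring ketone carbon, and C5, at the other end of the double bond, carries one hydrogen and a ring methylene. This molecule is a five-membered ring holding a ketone and an alkene. The other molecule, `[CH2:2]=[O+:7][O-:8]`, has a methylene end at C2, double-bonded to O7; O7 bears the formal plus charge and is bonded to O8, which bears the formal minus charge. The whole step as drawn is `[CH2:2]=[O+:7][O-:8].COC(=O)[C:1]1=[CH:5]CCC1=O>>COC(=O)[C@:1]12C(=O)CC[C@H:5]1[CH2:2][O:7][O:8]2`. The step drawn here, read from left to right, is a 1,3-dipolar cycloaddition of a carbonyl oxide to an alkene. The right side is one molecule, `COC(=O)[C@:1]12C(=O)CC[C@H:5]1[CH2:2][O:7][O:8]2`: two five-membered rings sharing one bond, one of them all carbon, the other holding two adjacent oxygens. Two bonds form, C2-C5 and O8-C1. C2-O7 drops to a single bond, and C5-C1 drops to a single bond. As drawn, no bond between labelled atoms is gone. In the product, C1 is bonded to O8, C5, the ester carbon and the ketone carbon, with no hydrogen. C5 is bonded to C1, C2, a ring methylene and one hydrogen. O7 and O8 carry no formal charge there, and C1 and C5 are drawn as stereocentres. Electronic energies in the gas phase are used throughout; reaction energies are differences between the separate, relaxed molecules of the two sides; only the level of the energy changes: the geometries are those of B3LYP-D3(BJ)/def2-SVP. At B3LYP-D3(BJ)/def2-SVP this step's reaction energy is -59.0 kcal/mol; at B3LYP-D3(BJ)/def2-TZVP it is -51.8 kcal/mol, a shift of +7.2 kcal/mol. Among the 241 steps counted for this class, the same change of level shifts the reaction energy by +7.1 kcal/mol in the median, by +6.5 kcal/mol to +8.1 kcal/mol in eight of ten; not among those counted, this step lies inside that span. With a further step of this class in hand, the reaction energy at B3LYP-D3(BJ)/def2-TZVP is estimated as the one at B3LYP-D3(BJ)/def2-SVP plus 7.1 kcal/mol, with a margin of 1.0 kcal/mol, that span's farthest reach from its median; what the margin covers is the shift's spread among the counted steps, not the error of either level. Applied to this step, the rule turns -59.0 kcal/mol into -51.9 kcal/mol (plus 7.1 kcal/mol); the value computed at B3LYP-D3(BJ)/def2-TZVP is -51.8 kcal/mol, 0.1 kcal/mol away, inside the margin. On the same geometries the more reliable ωB97M-V/def2-TZVP gives this step a reaction energy of -63.7 kcal/mol.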